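In `C[C:2]#[N+:8][N-:3]/[C:9](C)=[N:1]/C1CCCC1>>C[c:2]1[n:8][n:3][c:9](C)[n:1]1C1CCCC1`, the one bond to be made is C2-N1, and no bond has to be broken. The step drawn here, read from left to right, is a ring closure of an N-imidoyl nitrile imine to a 4H-1,2,4-triazole.

What do the atoms carry in the reactant? C2 bears a methyl group and is triple-bonded to N8. N8 carries the formal positive charge, and N3, bonded to it, carries the formal negative charge. N3 is also bonded to C9, which bears the second methyl group. C9 is double-bonded to N1, the imine nitrogen, and N1 bears the cyclopentyl group.

Which other bonds differ between the two drawings? With alternating bonds written into the ring of the product, C2-N8 is a double bond where the reactant has a triple bond. N3-C9 rises to a double bond. C9-N1 drops to a single bond.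

What is new in the product? C2-N1 closes a five-membered ring that carries no formal charge, and N1 now bears C2, C9 and the cyclopentyl group.

Barriers from the reactant at its lowest located minimum, in electronic energy, in the gas phase, on geometries optimised at B3LYP-D3(BJ)/def2-SVP. From B3LYP-D3(BJ)/def2-SVP to ωB97M-V/def2-TZVP this step's barrier goes from 4.9 kcal/mol to 3.8 kcal/mol: by -1.1 kcal/mol. The median move among 65 steps of its class computed alike is -1.1 kcal/mol; between -1.8 kcal/mol and -0.8 kcal/mol fall eight of ten moves: this step lies inside that span. Add the class's median to a barrier at B3LYP-D3(BJ)/def2-SVP: in eight of ten or more of these steps the sum lay within 0.7 kcal/mol of the barrier at ωB97M-V/def2-TZVP; on a next step of the class allow for as much. If nothing is added, this step's barrier at B3LYP-D3(BJ)/def2-SVP is 1.1 kcal/mol off the one at ωB97M-V/def2-TZVP; the sum with the median is 3.8 kcal/mol, 0.0 kcal/mol the distance left: within the allowance. The 65 steps counted include this step.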